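What the forecaster could see was the two structures, the bonds that change, the level and the medium; what it could not see was any number of the calculation. The reaction as drawn is `C=[CH:2][CH:6]=O.C=[C:7](C)[NH:3]N>>C=[CH:2][C:7](=C)C.N[NH:3][CH:6]=O`. Here partner A is `C=[CH:2][CH:6]=O`, which bears C2 and C6, and partner B is `C=[C:7](C)[NH:3]N`, which bears N3 and C7. In partner A, C2 is the inner alkene carbon and is bonded to C6, the formyl carbon, which carries the oxygen. In partner B, C7 carries a methyl group and a terminal methylene and is bonded to N3, which carries an amino group. The bonds C6-C2 and N3-C7 break, and the bonds C7-C2 and N3-C6 form. The four atoms C2, C6, N3 and C7 make up the ring of the transition state.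

The forecaster reasoned that a four-centre exchange of single bonds should be costly, because the new bonds would have to build while the old ones were still largely intact. It reasoned that the orbitals would pass through an antibonding phase relation. The forecaster expected the groups around the reacting atoms to soften this cost. The carbonyl at C6 should accept the developing nitrogen lone pair as N3 approached. The amino group on N3 was thought to make that nitrogen more nucleophilic. The new C7-C2 bond should join two vinyl units into a conjugated diene. The forecaster concluded that the barrier should lie below that of a bare hydrocarbon exchange. At the transition state the breaking C6-C2 bond should be stretched, and the forming N3-C6 bond, assisted by the carbonyl, should be somewhat shorter. The forecaster reasoned that the step should release energy only moderately and that the bond changes should stand mid-way, so the transition state should sit in the middle of the path.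

The first question is the height of the climb. Energies are given in electronic energy at ωB97M-V/def2-TZVP//B3LYP-D3(BJ)/def2-SVP in the gas phase, unless something else is named, and a barrier is counted from the separated molecules. In the calculation, the barrier in electronic energy above the separated molecules in the gas phase, always with the saddle point and the minima on both sides as optimised at B3LYP-D3(BJ)/def2-SVP, comes to 73.7 kcal/mol at B3LYP-D3(BJ)/def2-SVP, 78.8 kcal/mol at M06-2X/def2-TZVP and 80.0 kcal/mol at ωB97M-V/def2-TZVP. The blind forecast of 48.0 kcal/mol for the barrier in electronic energy above the separated molecules at ωB97M-V/def2-TZVP//B3LYP-D3(BJ)/def2-SVP in the gas phase came out 32.0 kcal/mol too low. The whole exchange has a reaction energy in electronic energy between the separate, relaxed molecules of the two sides at ωB97M-V/def2-TZVP//B3LYP-D3(BJ)/def2-SVP in the gas phase that comes to -14.8 kcal/mol. Split into distortion and interaction, the 70.7 kcal/mol of electronic energy to distort partner A, the 35.3 kcal/mol of electronic energy to distort partner B and the electronic interaction energy of -32.3 kcal/mol between them add up to the barrier of 73.7 kcal/mol in electronic energy above the separated molecules at B3LYP-D3(BJ)/def2-SVP in the gas phase. On the frontier orbitals of the two molecules, the gap from the HOMO of partner A to the LUMO of partner B at B3LYP-D3(BJ)/def2-SVP, 8.2 eV, is larger than the gap from the HOMO of partner B to the LUMO of partner A at B3LYP-D3(BJ)/def2-SVP, 3.5 eV.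

The next question is the geometry of the saddle point. The optimised structure has a single imaginary frequency of 487i cm-1, and the path runs in one stage. The breaking bond in partner A has C6-C2 at 1.48 Å at the reactant end of the path and C6-C2 at 2.04 Å at the transition state. The forecast of 2.10 Å for C6-C2 came out 0.06 Å too long, which counts as a hit. The forming bond on an adjacent side of the ring has N3-C6 at 1.37 Å at the product end of the path and N3-C6 at 1.56 Å at the transition state. The forecast of 1.95 Å for N3-C6 came out 0.39 Å too long. The other two edges of the ring have C7-C2 at 1.81 Å and N3-C7 at 1.52 Å. The motion across the saddle point comes next: of the stretching of the four forming and breaking bonds in the imaginary mode, C7-C2 makes up 62%, and of the stretching of the four forming and breaking bonds in the imaginary mode, C6-C2 makes up 33%.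

The last question is how far each bond has come. By bond order is meant the Wiberg bond order in the IAO basis, by charge the IAO charge, at B3LYP-D3(BJ)/def2-SVP. For the two forming bonds, C7-C2 has covered 56% of the way to its product bond order at the transition state, and N3-C6 has covered 62% of the way to its product bond order. For the two breaking bonds, C6-C2 has covered 65% of the way to its product bond order, and N3-C7 has covered 26% of the way to its product bond order. Over the whole ring, on average the four forming and breaking bonds stand at 52% of their change in bond order, with a synchronicity of 0.83 at the transition state. As for the place of the saddle point on the path, the blind forecast that the transition state would be central holds: this is a central transition state.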